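`C/[CH:9]=[N+:1](/C)[O-:6].CO/[CH:8]=[CH:7]/C#N`

The ring in which the bonds change has five atoms: C9, N1 and O6 from one partner, C8 and C7 from the other. The reaction as drawn is `C/[CH:9]=[N+:1](/C)[O-:6].CO/[CH:8]=[CH:7]/C#N>>CO[C@@H:8]1[C@@H:9](C)[N:1](C)[O:6][C@H:7]1C#N`. The step drawn here, read from left to right, is a 1,3-dipolar cycloaddition of a nitrone to an alkene. The partners can be read atom by atom. In `C/[CH:9]=[N+:1](/C)[O-:6]`, C9 carries a methyl group and one hydrogen, N1 carries the second methyl group, and the formal charges stand on N1, positive, and O6, negative. In `CO/[CH:8]=[CH:7]/C#N`, C8 carries a methoxy group and C7 a cyano group, and the double bond joins these two carbons. On the right, `CO[C@@H:8]1[C@@H:9](C)[N:1](C)[O:6][C@H:7]1C#N` is a neutral ring, and each of these groups stays on the atom that carried it.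

Two bonds form, C9-C8 and O6-C7, and these close the ring. C9-N1 and C8-C7, each drawn double on the left, each drops to a single bond. N1 and O6 remain joined in the drawing, so the ring holds the sequence C9, N1, O6, C7, C8. C8 and C7 each keep their substituent and each gain a new ring neighbour: C9 for C8, O6 for C7. Each of C7, C8 and C9 bears a defined configuration in the right-hand drawing. With the cyano group as the reference group, the transition state of this step is exo.

Bond orders and energies need their terms. Throughout, the bond orders are of Wiberg's kind, in the IAO basis. Here the level is B3LYP-D3(BJ)/def2-SVP in the gas phase, energies are told in electronic energy and a barrier is measured from the complex of the two partners, save where something else is named. The path has a single stage.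

The pairs to watch along the path are C9 with C8 and O6 with C7. The point at 3% of the stretch of the path in which the bonds change has an electronic energy at B3LYP-D3(BJ)/def2-SVP in the gas phase of 7.6 kcal/mol above the complex of the two partners, with 2.60 Å for C9-C8 (bond order 0.07), 2.53 Å for O6-C7 (0.05). How high does the path reach? The calculation arrives at a barrier that comes to 19.5 kcal/mol above the complex of the two partners, in electronic energy at B3LYP-D3(BJ)/def2-SVP in the gas phase. Beside it stands a barrier that comes to 23.0 kcal/mol above the complex of the two partners, in electronic energy at ωB97M-V/def2-TZVP//B3LYP-D3(BJ)/def2-SVP in the gas phase. Where does the transition state lie? At the transition state the two forming bonds stand, on average, at 42% of their change in bond order; under 40% counts as early and over 60% as late, so it is central; the per cent of the stretch measures something else, the place on the way.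

On the path, the atoms to look at again are C9 and C8, O6 and C7. The point at 46% of the stretch of the path in which the bonds change has an electronic energy at B3LYP-D3(BJ)/def2-SVP in the gas phase of 19.5 kcal/mol above the complex of the two partners, with 2.01 Å for C9-C8 (bond order 0.49), 2.21 Å for O6-C7 (0.31). The point at 46% of that stretch is not the path's end: its energy stands 29.2 kcal/mol above the minimum at the product end of the path. The step has a reaction energy that comes to -9.7 kcal/mol between the minima at the two ends of the path, in electronic energy at B3LYP-D3(BJ)/def2-SVP in the gas phase.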